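`C[CH:5]=[C:9]=O.Fc1cc(F)cc([CH:7]=[O:1])c1`

Two bonds have to be made, C5-C7 and C9-O1, and two double bonds each give up one order: C5-C9 drops to a single bond, and C7-O1 drops to a single bond. The whole change is written `C[CH:5]=[C:9]=O.Fc1cc(F)cc([CH:7]=[O:1])c1>>C[C@H:5]1[C:9](=O)[O:1][C@H:7]1c1cc(F)cc(F)c1`. One reactant is methylketene, `C[CH:5]=[C:9]=O`. Its two cumulated double bonds run from C5 through C9 to the oxygen atom on C9. C5 carries a methyl group and one hydrogen atom, and C9 carries no atom other than C5 and that oxygen atom. The other reactant is a benzaldehyde with two fluorine atoms on its ring, `Fc1cc(F)cc([CH:7]=[O:1])c1`. Its carbonyl carbon C7 carries one hydrogen atom and the aromatic ring, and O1 is the carbonyl oxygen. Both fluorine atoms stand meta to the ring carbon that holds C7. The product, `C[C@H:5]1[C:9](=O)[O:1][C@H:7]1c1cc(F)cc(F)c1`, is a lactone built on a four-membered ring. Going round this ring, C5 is bonded to C9, C9 to O1, O1 to C7, and C7 back to C5. C9 is now the lactone carbonyl carbon and keeps the oxygen atom it held in methylketene, outside the ring. O1, the former aldehyde oxygen, is the ring oxygen of the ester. The methyl group stays on C5, next to C9. The difluorophenyl ring stays on C7, next to O1. C5 and C7 each keep their hydrogen atom, and both are drawn as stereocentres. The methyl group and the aromatic ring thus stand on neighbouring ring atoms, and neither group has a bond that changes. A card of this reaction's class is counted over 40 reactions that we have computed ourselves, each with a path that joins its two ends; each is, as drawn, a [2+2] cycloaddition of a ketene with a carbonyl compound to a beta-lactone; all of them pair a monosubstituted ketene with an aromatic aldehyde. The level is ωB97M-V/def2-TZVP//B3LYP-D3(BJ)/def2-SVP in the gas phase, the energies are electronic, and a barrier counts from the separated molecules. The card's barriers have a median of 19.0 kcal/mol; eight of ten lie between 12.4 kcal/mol and 24.0 kcal/mol. As an estimate for a member left out, the median of the others has a mean absolute error of 3.7 kcal/mol; for 30% of the members it lies within two kcal/mol. This reaction's own estimate, made without it, is 19.0 kcal/mol. Its calculated barrier is 24.3 kcal/mol. This barrier lies over the upper end of the span in which eight of ten of the card's barriers lie. The estimate is 5.3 kcal/mol too low; this miss is larger than the card's mean error, 3.7 kcal/mol. At the saddle point, C5-C7: between 2.45 Å and 2.60 Å in eight of ten of the card's reactions, 2.55 Å by the card's estimate, 2.44 Å in the calculation; C9-O1: between 1.62 Å and 1.78 Å in eight of ten of the card's reactions, 1.70 Å by the card's estimate, 1.72 Å in the calculation. Judged by how far the bond changes have come, the transition state is early.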